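`Cl[C:3]#[N+:7][N-:2]c1ccccc1.c1coc([C:5]#[N:8])n1`

The job is to make C3-N8 and N2-C5 in `Cl[C:3]#[N+:7][N-:2]c1ccccc1.c1coc([C:5]#[N:8])n1>>Cl[c:3]1[n:7][n:2](-c2ccccc2)[c:5](-c2ncco2)[n:8]1`; no bond breaks outright, but C3-N7 drops from a triple to a double bond, and N8-C5 drops from a triple to a double bond.

Reading the scheme as a chemist planning the reaction, start with the chlorine-bearing molecule. It is an open chain built on three atoms: C3 is triple-bonded to N7, and N7 is singly bonded to N2. N7 carries a formal positive charge and N2 a formal negative charge. The chlorine sits on C3, and a phenyl ring sits on N2. N7 has no substituent, only its two chain neighbours.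

The other molecule is an oxazole ring with a cyano group on it, and it carries no formal charges. N8 is the cyano nitrogen, at the open end of the group, and C5 is the cyano carbon. C5 is joined to the ring carbon that stands between the ring oxygen and the ring nitrogen.

The product has one new ring, a triazole of five atoms, and its drawing carries no formal charges. In that ring, C3 has N7 and N8 as neighbours and bears the chlorine, while C5 has N2 and N8 as neighbours and bears the oxazole ring.

55 reactions that we have computed ourselves make up a card (the numbers of one class's reactions, counted together) of this reaction's class: each is, as drawn, a 1,3-dipolar cycloaddition of a nitrile imine to a nitrile; they all pair a nitrile imine with a nitrile whose cyano group stands on a saturated carbon or an aromatic ring, a cyanoformate ester, a carbamoyl cyanide, a sulfonyl cyanide, or an N,N-disubstituted cyanamide. Measured from the separated molecules, every barrier here is an electronic energy at ωB97M-V/def2-TZVP//B3LYP-D3(BJ)/def2-SVP in the gas phase. The card's barriers: median 5.7 kcal/mol; eight in ten from 2.1 kcal/mol to 8.5 kcal/mol. For a member left out, the estimate by the others' median lies 2.3 kcal/mol from its calculated barrier on the mean; it comes within two kcal/mol for 47% of the members. This reaction's own estimate, made without it, is 5.8 kcal/mol. This reaction's barrier from the calculation itself is 5.6 kcal/mol. This reaction's barrier falls inside the span of eight of ten of the card's barriers. The estimate came out 0.2 kcal/mol too high, a miss smaller than the card's mean error of 2.3 kcal/mol. At the saddle point, C3-N8 measures 1.96 Å to 2.38 Å in eight of ten of the card's reactions, 2.11 Å by the card's estimate and 2.11 Å in the calculation; N2-C5 measures 2.14 Å to 2.70 Å in eight of ten of the card's reactions, 2.34 Å by the card's estimate and 2.36 Å in the calculation. Of the two forming bonds, estimate and calculation have the same one as the longer: N2-C5.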